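What is the barrier of the step `N#C[c:6]1[cH:2][cH:7]o[cH:8]1.CC1(C)CC(C)(C)[C:4]1=[S:9]>>CC1(C)CC(C)(C)[C:4]12[C@H:8]1O[C@H:7]([CH:2]=[C:6]1C#N)[S:9]2`, and how does that number depend on the level of theory?

Two bonds have to be made, C8-C4 and C7-S9. Neither molecule loses an atom; what gives way are multiple bonds. On the thiocarbonyl side, C4-S9 drops to a single bond. In the furan ring, C8-C6 drops to a single bond, C2-C7 drops to a single bond, and C6-C2 rises to a double bond. C8 and C7 are the two ring carbons bonded to the oxygen, and they both stay bonded to it, so the oxygen bridges them in the product. The cyano group stands on C6, next to C8. The second reactant is built on a four-membered carbon ring with two carbons that each carry two methyl groups. C4 remains in that ring and ends up bonded to C8 and to S9.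

The step drawn here, read from left to right, is a hetero-Diels-Alder reaction of a diene with a thiocarbonyl compound.

How high above the separated molecules does the saddle point of this step lie? How much does that figure move when the same structures are carried to other levels? And where does the step end?

The setting, unless another is named: electronic energy, ωB97M-V/def2-TZVP//B3LYP-D3(BJ)/def2-SVP, the gas phase, with a barrier measured from the separated molecules. The saddle point of this step comes out with a 19.2 kcal/mol barrier at ωB97M-V/def2-TZVP//B3LYP-D3(BJ)/def2-SVP in the gas phase, in electronic energy, above the separated molecules.

The geometries can stay as they are while the level changes. Level after level on the same structures (the saddle point and the minima on both sides, from B3LYP-D3(BJ)/def2-SVP), the barrier in electronic energy above the separated molecules in the gas phase reads 14.9 kcal/mol at B3LYP-D3(BJ)/def2-SVP, 28.0 kcal/mol at B3LYP/6-31G(d), 22.9 kcal/mol at ωB97X-D/def2-TZVP and 19.2 kcal/mol at ωB97M-V/def2-TZVP.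

Each of these can be set against the level that produced the geometries. In electronic energy in the gas phase, the change from B3LYP-D3(BJ)/def2-SVP to B3LYP/6-31G(d)//B3LYP-D3(BJ)/def2-SVP raises the barrier, counted from the separated molecules, by 13.1 kcal/mol. Next, in electronic energy in the gas phase, the change from B3LYP-D3(BJ)/def2-SVP to ωB97X-D/def2-TZVP//B3LYP-D3(BJ)/def2-SVP raises the barrier, counted from the separated molecules, by 8.0 kcal/mol.

What remains is where the step leads, from one end of the path to the other. The step has a reaction energy of 1.9 kcal/mol at B3LYP-D3(BJ)/def2-SVP in the gas phase, in electronic energy, between the minima at the two ends of the path. It also has a reaction energy of -2.7 kcal/mol at ωB97M-V/def2-TZVP//B3LYP-D3(BJ)/def2-SVP in the gas phase, in electronic energy, between the minima at the two ends of the path.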